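`CCC[C:6]1=[C:5](C)[CH2:1][O:3][C:9](=O)[CH2:8]1`

What sits on the reacting atoms? The reactant is a six-membered ring of C6, C5, C1, O3, C9 and C8, with its one ring double bond between C6 and C5. C6 carries a propyl group and C5 a methyl group, so both carbons of that double bond are substituted and neither bears a hydrogen. Next to C5 stands C1, a methylene group bound to the ring oxygen O3. Next to C6 stands C8, another methylene group, bound to the carbonyl carbon C9. O3, C9 and the carbonyl oxygen make up the ester group of the ring, so each methylene group links the substituted double bond to one end of that ester group. The reaction as drawn is `CCC[C:6]1=[C:5](C)[CH2:1][O:3][C:9](=O)[CH2:8]1>>CCC[C:6]([C:5](C)=[CH2:1])=[CH2:8].O=[C:9]=[O:3]`.

As drawn, from left to right, this step is a retro-hetero-Diels-Alder loss of carbon dioxide from a 3,6-dihydro-2-pyranone to a diene.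

Which bonds have to change? Comparing the two sides, two ring bonds break: C8-C9 and C1-O3. C8-C6 rises to a double bond and C5-C1 rises to a double bond, while C6-C5 drops to a single bond. O3-C9 rises to a double bond in the carbon dioxide that leaves. All six ring atoms are therefore involved. The propyl and methyl groups stay on C6 and C5, the two inner carbons of the diene as drawn, and C1 and C8 become its two methylene ends.

What would one expect from these structures alone? The forecaster reasoned that nothing else in the skeleton changes, so that the whole event could run through a single cyclic transition state. It concluded that the path would run in one stage, with both ring bonds lengthening within it. The two bonds were not expected to be equivalent. The forecaster reasoned that oxygen would leave its carbon more readily than a carbon would leave another carbon. C1-O3 was expected to change before C8-C9. The forecaster argued that carbon dioxide would be a very poor partner for cycloaddition. Its loss should then demand considerable stretching of both bonds before the new pi system could be established. The forecaster concluded that the transition state would lie late and that this stretching would set the height of the barrier.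

Before the path is followed, the yardsticks have to be fixed. The level is B3LYP-D3(BJ)/def2-SVP in the gas phase and the energies are given in electronic energy, unless something else is named; a barrier is counted from the minimum at the reactant end of the path. For every statement on how far a bond has come, the bond orders are of Wiberg's kind, in the IAO basis.

What do the two ring bonds look like partway up the climb? 23% into the stretch of the path in which the bonds change, the electronic energy at B3LYP-D3(BJ)/def2-SVP in the gas phase stands at 27.3 kcal/mol above the minimum at the reactant end of the path; C8-C9 is 1.56 Å long (bond order 0.90), C1-O3 is 1.88 Å long (0.67).

Where does the transition state lie? The transition state lies at 52% of the stretch of the path in which the bonds change. The blind forecast that the transition state would be late does not hold: judged by how far the bond changes have come, the transition state is central.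

What do the same two bonds show at that saddle point? 52% into the stretch of the path in which the bonds change, the electronic energy at B3LYP-D3(BJ)/def2-SVP in the gas phase stands at 38.1 kcal/mol above the minimum at the reactant end of the path; C8-C9 is 1.73 Å long (bond order 0.66), C1-O3 is 2.23 Å long (0.26).

How high is that saddle point? It defines a barrier in electronic energy above the minimum at the reactant end of the path at B3LYP-D3(BJ)/def2-SVP in the gas phase that comes to 38.1 kcal/mol. Beside it stands a barrier in electronic energy above the minimum at the reactant end of the path at ωB97M-V/def2-TZVP//B3LYP-D3(BJ)/def2-SVP in the gas phase that comes to 43.5 kcal/mol. The blind forecast of 44.0 kcal/mol for the barrier in electronic energy above the minimum at the reactant end of the path at B3LYP-D3(BJ)/def2-SVP in the gas phase was 5.9 kcal/mol too high.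

Do the two ring bonds change together or one after the other? For their sequence, the blind forecast that C1-O3 would change before C8-C9 along the path holds: along the path C8-C9 lags behind C1-O3. The midpoints of the two changes can be placed on the path. C1-O3 is half changed at 38% of the stretch of the path in which the bonds change, and C8-C9 is half changed at 63% of that stretch.

And the form of the path as a whole? Here the blind forecast that the path would run in one stage holds: along the path the bonds change in one stage.

How far have the two ring bonds gone near the far edge of the stretch? 96% into the stretch of the path in which the bonds change, the electronic energy at B3LYP-D3(BJ)/def2-SVP in the gas phase stands at 19.1 kcal/mol above the minimum at the reactant end of the path; C8-C9 is 2.31 Å long (bond order 0.11), C1-O3 is 2.54 Å long (0.02). At 96% of that stretch the path is not yet at its end: the energy there lies 18.1 kcal/mol above the minimum at the product end of the path. The calculation gives a reaction energy in electronic energy between the minima at the two ends of the path at B3LYP-D3(BJ)/def2-SVP in the gas phase that comes to 1.0 kcal/mol.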